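Which bonds change in the step `COC(=O)[C@:4]12[C@@H](C(F)(F)F)[C@H](C)[C@H:7]([CH:9]=[CH:5]1)[O:6][C:3]2=O>>COC(=O)[C:4]1=[CH:5][CH:9]=[CH:7][C@@H](C)[C@@H]1C(F)(F)F.O=[C:3]=[O:6]`, what barrier does the calculation give, and what does that barrier say for a next step of the same class? As drawn, from left to right, this step is a retro-Diels-Alder loss of carbon dioxide from the bicyclic adduct of a 2-pyrone and an alkene. Two bonds have to break, C4-C3 and C7-O6, and no bond forms between atoms that are apart in the reactant. The reactant `COC(=O)[C@:4]12[CH:5]=[CH:9][C@H:7]([O:6][C:3]1=O)[C@@H](C)[C@@H]2C(F)(F)F` is a bicycle with two bridgehead carbons, C4 and C7, joined by three bridges of two atoms each, and any two of the bridges make up a six-membered ring. One bridge is the double bond C5-C9, with C5 on C4 and C9 on C7. Another is the lactone link, with O6 on C7 and C3 on C4; C3 also bears a carbonyl oxygen. The remaining bridge has two saturated carbons: the one on C4 bears a trifluoromethyl group and a hydrogen, the one on C7 a methyl group and a hydrogen. C4 carries the methyl ester group and no hydrogen, whereas C7 carries one hydrogen. With C4-C3 and C7-O6 broken, C3 departs with both its oxygens as `O=[C:3]=[O:6]`, and O6-C3 rises to a double bond. In the carbocycle, C4-C5 and C9-C7 each rise to a double bond and C5-C9 drops to a single bond. What is new in `COC(=O)[C:4]1=[CH:5][CH:9]=[CH:7][C@@H](C)[C@@H]1C(F)(F)F` is the conjugated diene running from C4 through C5 and C9 to C7, with the ester group now on a double-bond carbon at C4. The geometries come from B3LYP-D3(BJ)/def2-SVP; the barriers, electronic energies in the gas phase, count from the reactant at its lowest located minimum. Between B3LYP/def2-SVP and B3LYP-D3(BJ)/def2-SVP this step's barrier moves by -0.2 kcal/mol: from 31.9 kcal/mol to 31.7 kcal/mol. Of its class 244 steps are computed alike: for them that move has a median of -0.3 kcal/mol, and eight of ten lie between -0.7 kcal/mol and +0.2 kcal/mol: this step lies inside that span. A small median move, -0.3 kcal/mol: the allowance is what to mind; for a next step computed alike expect the barrier at B3LYP-D3(BJ)/def2-SVP within 0.5 kcal/mol of its barrier at B3LYP/def2-SVP plus the class's median: in the class itself that held for eight of ten or more of the steps. This step's own two misses: 0.2 kcal/mol with nothing added, 0.1 kcal/mol with the median added (31.6 kcal/mol against 31.7 kcal/mol); the second is within the allowance. This step is itself among the 244 steps counted.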